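Take the structures as drawn and start with the groups on the reacting atoms: `C/[N+:5]([CH2-:9])=[CH:1]/C#N.NC(=O)[CH:8]=[CH2:3]>>C[N:5]1[CH2:9][CH2:3][C@@H:8](C(N)=O)[C@H:1]1C#N`. As drawn, from left to right, this step is a 1,3-dipolar cycloaddition of an azomethine ylide to an alkene.

What sits where, then? In the ylide `[CH2-:9]/[N+:5](C)=[CH:1]\C#N`, N5 carries a formal plus charge and a methyl group. Two further carbons hang on that nitrogen. C9 is a methylene end with two hydrogens and a formal minus charge. C1 is joined to N5 by a drawn double bond and bears one hydrogen and a cyano group. So you have a cyano group on one end of this three-atom unit and hydrogens alone on the other.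

Now the alkene `[CH2:3]=[CH:8]C(N)=O`, and you will see that its two ends are unlike as well. C3 is a terminal methylene with two hydrogens. C8 bears one hydrogen and a primary amide group, attached through its carbonyl carbon.

Which atom meets which? The labels pair them: the cyano-bearing C1 meets the amide-bearing C8, and the methylene C9 meets the methylene C3. Two bonds form in the same step, C1-C8 and C9-C3, and C8-C3 and C1-N5 each drop to a single bond. The transition state of this step has the shape exo, with the amide carbonyl group s-trans to the reacting C8-C3 double bond.

What is new in `C[N:5]1[CH2:9][CH2:3][C@@H:8](C(N)=O)[C@H:1]1C#N`? You get a five-membered ring through N5, C9, C3, C8 and C1, and the formal charges are gone. The cyano group on C1 and the amide group on C8 now stand on neighbouring ring carbons, both drawn as defined stereocentres.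

The geometries come from B3LYP-D3(BJ)/def2-SVP; the barriers, electronic energies in the gas phase, count from the complex of the two partners. From the separated molecules this step's barrier at B3LYP-D3(BJ)/def2-SVP reads -3.6 kcal/mol: the minus sign means that the saddle point lies below them; they first bind to a complex 10.8 kcal/mol below them, and from that complex the barriers here are counted. Keep basis-set superposition in mind: with a double-zeta basis, partners that sit close use each other's basis functions, so the complex and the saddle point both come out a few kcal/mol too low relative to the separated molecules. This step's barrier reads 7.2 kcal/mol at B3LYP-D3(BJ)/def2-SVP and 7.9 kcal/mol at B3LYP-D3(BJ)/def2-TZVP, a move by +0.7 kcal/mol. That move has a median of +1.4 kcal/mol in its class (308 steps computed alike) and runs from +0.8 kcal/mol to +1.9 kcal/mol in eight of ten: this step lies under the lower end of that span. In eight of ten or more of these steps the class's median, added to the barrier at B3LYP-D3(BJ)/def2-SVP, gave the barrier at B3LYP-D3(BJ)/def2-TZVP to within 0.6 kcal/mol: on a next step of the class computed alike allow for that much. This step's own sum, 8.6 kcal/mol, misses its barrier at B3LYP-D3(BJ)/def2-TZVP by 0.7 kcal/mol: more than the allowance; with nothing added the two barriers lie 0.7 kcal/mol apart; this step is one of the 308 steps counted.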